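`CC[C:1]#[N+:5][O-:6].CC(=O)[C:2](C)=[CH2:4]`

I start with a ring of five atoms: C1, N5, O6, C4 and C2. The drawing is `CC[C:1]#[N+:5][O-:6].CC(=O)[C:2](C)=[CH2:4]>>CC[C:1]1=[N:5][O:6][CH2:4][C@@:2]1(C)C(C)=O`. The step drawn here, read from left to right, is a 1,3-dipolar cycloaddition of a nitrile oxide to an alkene. Partner A is `CC[C:1]#[N+:5][O-:6]`, which bears C1, N5 and O6, and partner B is `[CH2:4]=[C:2](C)C(C)=O`, which bears C2 and C4.

Now the bonds, read off the drawing. C1-C2 forms. O6-C4 forms. These two new bonds close the ring. C2-C4 drops to a single bond. C1-N5 drops to a double bond. Next, the groups. C1 bears an ethyl group. C2 bears a methyl group and an acetyl group. C4 is a methylene end. So the two new bonds reach different kinds of carbon: C2 is substituted, C4 carries only hydrogens.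

That leaves me with open questions, and I take them one at a time. How long are the new bonds at the transition state? The calculation finds C1-C2 at 2.23 Å and O6-C4 at 2.14 Å at the transition state. For scale, I set beside them C1-C2 at 1.53 Å at the product end of the path and O6-C4 at 1.44 Å.

Lengths alone leave the progress open, and I need a measure for it. Here bond orders are Wiberg bond orders in the IAO basis and charges are IAO charges, at B3LYP-D3(BJ)/def2-SVP. How far has each new bond come? C1-C2 stands at 29% of its change in bond order at the transition state, and O6-C4 stands at 33% of its change in bond order. Does one of them run ahead? At the transition state, O6-C4 and C1-C2 are about equally far along. I follow them along the whole path: along the path O6-C4 and C1-C2 change together. The path runs in one stage. And the old bonds? I read a C1-N5 bond order of 2.12 at the transition state, a C2-C4 bond order of 1.52 and an N5-O6 bond order of 1.36. Where does this point lie between the two ends? This is an early transition state.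

Now I turn to energy. The setting, unless another is named: electronic energy, ωB97M-V/def2-TZVP//B3LYP-D3(BJ)/def2-SVP, the gas phase, with a barrier measured from the separated molecules. How high is the climb? The calculation gives a barrier of 10.8 kcal/mol in electronic energy above the separated molecules at ωB97M-V/def2-TZVP//B3LYP-D3(BJ)/def2-SVP in the gas phase.

What does it cost to bend each partner into shape? The electronic distortion energy of partner A at B3LYP-D3(BJ)/def2-SVP in the gas phase, 20.9 kcal/mol, is larger than that of partner B, 5.8 kcal/mol. What do the bent partners get back from each other? I find an electronic interaction energy of -20.3 kcal/mol between the two distorted partners at the transition state at B3LYP-D3(BJ)/def2-SVP in the gas phase. Which pair of frontier orbitals stands closer? The gap from the HOMO of partner A to the LUMO of partner B at B3LYP-D3(BJ)/def2-SVP, 5.2 eV, is smaller than the gap from the HOMO of partner B to the LUMO of partner A at B3LYP-D3(BJ)/def2-SVP, 7.4 eV.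

One question remains: where does the step end? The computed end point is a reaction energy that comes to -45.6 kcal/mol in electronic energy between the separate, relaxed molecules of the two sides at ωB97M-V/def2-TZVP//B3LYP-D3(BJ)/def2-SVP in the gas phase.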